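`[CH2:7]=[N+:6]=[N-:2].CC(C)[C:3]1=[CH:1]CCC1`

I start with the ring of five atoms in which the bonds change: C7, N6, N2, C3 and C1. The step as drawn is `[CH2:7]=[N+:6]=[N-:2].CC(C)[C:3]1=[CH:1]CCC1>>CC(C)[C@:3]12CCC[C@H:1]1[CH2:7][N:6]=[N:2]2`. The step drawn here, read from left to right, is a 1,3-dipolar cycloaddition of a diazo compound to an alkene.

I take the partners one at a time. In the diazo compound `[CH2:7]=[N+:6]=[N-:2]`, C7 is the methylene carbon, N6 is the central nitrogen and N2 is the terminal nitrogen. N6 carries the formal plus charge. N2 carries the formal minus charge. In the alkene `CC(C)[C:3]1=[CH:1]CCC1`, C1 and C3 share the double bond. C1 bears one hydrogen. C3 bears the isopropyl group. The alkene's own ring holds five carbons.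

Now I pair the atoms. C7 must reach C1. N2 must reach C3. So two bonds form, C7-C1 and N2-C3. I commit to that. C1-C3 drops to a single bond. C7-N6 drops to a single bond. N6 and N2 stay joined in the drawing. The isopropyl group stays as drawn.

I check this against the drawn product `CC(C)[C@:3]12CCC[C@H:1]1[CH2:7][N:6]=[N:2]2`. C3 is bonded to N2, C1, a ring carbon and the isopropyl group. C1 is bonded to C7, C3, a ring carbon and one hydrogen. The atom count works. The partners have become one molecule with two fused rings.

I need a scale for energies and for bonds. Unless something else is named, an energy here is an electronic energy at B3LYP-D3(BJ)/def2-SVP in the gas phase and a barrier is counted from the complex of the two partners. Bond orders are Wiberg bond orders in the IAO basis.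

Now I walk the path. I watch two pairs of atoms: C7 with C1, and N2 with C3. In the calculation, once 2% of the stretch of the path in which the bonds change lies behind, the electronic energy at B3LYP-D3(BJ)/def2-SVP in the gas phase has come to 10.9 kcal/mol above the complex of the two partners; C7-C1 measures 2.65 Å (bond order 0.06), N2-C3 measures 2.65 Å (0.05).

How high is the barrier? The computed climb comes out as a 19.2 kcal/mol barrier in electronic energy above the complex of the two partners at B3LYP-D3(BJ)/def2-SVP in the gas phase. Beside it stands a 22.0 kcal/mol barrier in electronic energy above the complex of the two partners at ωB97M-V/def2-TZVP//B3LYP-D3(BJ)/def2-SVP in the gas phase.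

Where does the transition state lie? 33% of the stretch of the path in which the bonds change lies before the transition state.

How far have the two forming bonds come there? The two forming bonds have made 31% of their change in bond order at the transition state, on average: by that measure (under 40% early, over 60% late) it is early; where it lies on the way, in per cent of the stretch, is another measure. Along the path the bonds change in one stage.

I go back to my two pairs, C7 with C1 and N2 with C3. On the computed path, once 52% of the stretch of the path in which the bonds change lies behind, the electronic energy at B3LYP-D3(BJ)/def2-SVP in the gas phase has come to 13.4 kcal/mol above the complex of the two partners; C7-C1 measures 2.01 Å (bond order 0.65), N2-C3 measures 2.19 Å (0.49).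

From the point at 52% of that stretch the energy has 43.8 kcal/mol yet to fall to the minimum at the product end of the path. The calculation gives a reaction energy that comes to -30.4 kcal/mol in electronic energy between the minima at the two ends of the path at B3LYP-D3(BJ)/def2-SVP in the gas phase.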